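`CC[N:7]=[N+:5]=[N-:9].COC(=O)C[C:3]#[CH:2]`

The ring of atoms in which the bonds change has five members: the three azide nitrogens N7, N5 and N9, and the two alkyne carbons C3 and C2. The step is drawn as `CC[N:7]=[N+:5]=[N-:9].COC(=O)C[C:3]#[CH:2]>>CC[n:7]1[n:5][n:9][cH:2][c:3]1CC(=O)OC`. The step drawn here, read from left to right, is a 1,3-dipolar cycloaddition of an azide to an alkyne. The two new bonds are N7-C3 and N9-C2. The ethyl group stays on N7, the methylene carrying the ester group stays on C3, and C2 keeps its hydrogen.

A chemist planning this reaction wants one number for the barrier. How high is it, and how far does that number move with the kind of energy, the level of theory and the medium?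

A word on the counting: unless something else is named, barriers are counted from the separated molecules and given in electronic energy, in the gas phase, at ωB97M-V/def2-TZVP//B3LYP-D3(BJ)/def2-SVP. On that footing the calculation gives a barrier of 17.4 kcal/mol above the separated molecules, in electronic energy at ωB97M-V/def2-TZVP//B3LYP-D3(BJ)/def2-SVP in the gas phase. Zero-point energy comes next, with a barrier of 18.6 kcal/mol above the separated molecules, in electronic energy with zero-point energy at ωB97M-V/def2-TZVP//B3LYP-D3(BJ)/def2-SVP in the gas phase. Enthalpy brings a barrier of 18.0 kcal/mol above the separated molecules, in enthalpy at ωB97M-V/def2-TZVP//B3LYP-D3(BJ)/def2-SVP in the gas phase. Free energy brings a barrier of 31.2 kcal/mol above the separated molecules, in free energy (harmonic, 1 atm) at ωB97M-V/def2-TZVP//B3LYP-D3(BJ)/def2-SVP in the gas phase. Changing the standard state gives a barrier of 29.3 kcal/mol above the separated molecules, in free energy (harmonic, 1 M) at ωB97M-V/def2-TZVP//B3LYP-D3(BJ)/def2-SVP in the gas phase.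

The treatment of low modes after Grimme places each vibration's entropy between that of a harmonic oscillator and that of a free rotor, the softer the vibration the closer to the rotor, while zero-point energy and enthalpy stay harmonic. With this treatment the saddle point stands at a barrier of 31.9 kcal/mol above the separated molecules, in free energy (low modes after Grimme, 1 atm) at ωB97M-V/def2-TZVP//B3LYP-D3(BJ)/def2-SVP in the gas phase. The change of standard state then brings a barrier of 30.1 kcal/mol above the separated molecules, in free energy (low modes after Grimme, 1 M) at ωB97M-V/def2-TZVP//B3LYP-D3(BJ)/def2-SVP in the gas phase.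

Now for the same structures at other levels. Keeping the structures of the saddle point and of the minima on both sides as B3LYP-D3(BJ)/def2-SVP gave them, the barrier in electronic energy above the separated molecules in the gas phase is 10.9 kcal/mol at B3LYP-D3(BJ)/def2-SVP, 15.2 kcal/mol at M06-2X/6-31G(d), 20.2 kcal/mol at M06-2X/def2-TZVP, 17.3 kcal/mol at ωB97X-D/6-311+G(d,p) and 17.4 kcal/mol at ωB97M-V/def2-TZVP. Each level can also be held against the one that built the geometries. Set against B3LYP-D3(BJ)/def2-SVP, M06-2X/6-31G(d)//B3LYP-D3(BJ)/def2-SVP raises the barrier, counted from the separated molecules, by 4.3 kcal/mol; both barriers are in electronic energy in the gas phase. Likewise, set against B3LYP-D3(BJ)/def2-SVP, M06-2X/def2-TZVP//B3LYP-D3(BJ)/def2-SVP raises the barrier, counted from the separated molecules, by 9.3 kcal/mol; both barriers are in electronic energy in the gas phase. In the same way, set against B3LYP-D3(BJ)/def2-SVP, ωB97X-D/6-311+G(d,p)//B3LYP-D3(BJ)/def2-SVP raises the barrier, counted from the separated molecules, by 6.4 kcal/mol; both barriers are in electronic energy in the gas phase.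

Last comes the medium, in four continuum treatments. At B3LYP-D3(BJ)/def2-SVP, in electronic energy, a conductor-like polarizable continuum model of acetonitrile in place of the gas phase raises the barrier, counted from the separated molecules, by 3.5 kcal/mol. Changing the model, at B3LYP-D3(BJ)/def2-SVP, in electronic energy, the SMD (solvation model based on density) continuum model of acetonitrile in place of the gas phase raises the barrier, counted from the separated molecules, by 2.5 kcal/mol. For the other solvent, at B3LYP-D3(BJ)/def2-SVP, in electronic energy, a conductor-like polarizable continuum model of toluene in place of the gas phase raises the barrier, counted from the separated molecules, by 2.0 kcal/mol. With its second model, at B3LYP-D3(BJ)/def2-SVP, in electronic energy, the SMD (solvation model based on density) continuum model of toluene in place of the gas phase moves the barrier, counted from the separated molecules, by 0.7 kcal/mol: the two values count as about the same.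

Past the saddle point lies the ring product `CCn1nncc1CC(=O)OC`. The step shows a -68.7 kcal/mol reaction energy between the minima at the two ends of the path, in electronic energy at B3LYP-D3(BJ)/def2-SVP in the gas phase. It also shows a -70.5 kcal/mol reaction energy between the minima at the two ends of the path, in electronic energy at ωB97M-V/def2-TZVP//B3LYP-D3(BJ)/def2-SVP in the gas phase.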